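Let us start with what is drawn on the board, `OC/[CH:1]=[CH:9]/[O:2][CH2:3][CH:4]=[CH2:6]`. C1 carries a hydroxymethyl group and is doubly bonded to C9. C9 carries O2, and O2 leads on to the methylene carbon C3. From C3 we step to C4, and C4 is doubly bonded to C6, a methylene end with no substituent on it. The hydroxymethyl group on C1 is the only group on the reacting frame, and the two substituents across C1-C9 are drawn trans.

Now we write out the change itself, `OC/[CH:1]=[CH:9]/[O:2][CH2:3][CH:4]=[CH2:6]>>OC[C@@H:1]([CH2:6][CH:4]=[CH2:3])[CH:9]=[O:2]`. C1-C6 forms and O2-C3 breaks. C9-O2 rises to a double bond, and so does C3-C4. C1-C9 drops to a single bond, and so does C4-C6. C1 then bears four different groups: a hydrogen, the hydroxymethyl group, the aldehyde carbon C9 and the chain through C6.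

We have a fork here, with the same bonds changing on both branches. On each branch the reacting atoms form a ring of six atoms at the transition state, a chair on one path and a boat on the other. The chair path is drawn leading to `[CH2:3]=[CH:4][CH2:6][C@@H:1]([CH:9]=[O:2])CO` and the boat path to `[CH2:3]=[CH:4][CH2:6][C@H:1]([CH:9]=[O:2])CO`, but these two are mirror images, and since the reactant is achiral, each path gives both equally.

What do the structures alone lead us to? From them one would expect the boat to stack the two three-atom halves face to face in an eclipsed arrangement. The forecaster reasoned that the chair would keep those halves staggered and let the new bond form along a better aligned line. The hydroxymethyl group on C1 should sit pseudoequatorially in the chair and should be pushed toward the allyl half in the boat. The forecaster expected that the chair transition state would lie below the boat by a definite gap in electronic energy.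

Energies are given in electronic energy at ωB97M-V/def2-TZVP//B3LYP-D3(BJ)/def2-SVP in the gas phase, unless something else is named, and a barrier is counted from the reactant at its lowest located minimum. For the order of the two barriers, the blind forecast that the chair path would have the lower barrier holds: the barrier in electronic energy above the reactant at its lowest located minimum at ωB97M-V/def2-TZVP//B3LYP-D3(BJ)/def2-SVP in the gas phase on the chair path, 33.6 kcal/mol, is lower than that on the boat path, 38.6 kcal/mol. The blind forecast of 5.0 kcal/mol for the gap by which the chair path would lie below the other, both barriers taken in electronic energy above the reactant at its lowest located minimum at ωB97M-V/def2-TZVP//B3LYP-D3(BJ)/def2-SVP in the gas phase, came out exactly right, which counts as a hit.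

With both barriers on the board, we can write down the plain result. The chair path is favoured over the boat path, of the paths computed. As a difference between the two transition states, the barrier in electronic energy above the reactant at its lowest located minimum at ωB97M-V/def2-TZVP//B3LYP-D3(BJ)/def2-SVP in the gas phase of the boat path lies 5.0 kcal/mol above that of the chair path.

Now we look inside the transition states. Both rings hold the same six atoms: C1, C9, O2, C3, C4 and C6. We agree on a yardstick for the bonds and atoms: the charges are IAO charges and the bond orders are of Wiberg's kind, in the IAO basis, at B3LYP-D3(BJ)/def2-SVP. Where on each path does the saddle point stand? The transition state is central in both paths. Which of the two bonds has come further on the chair path, the forming C1-C6 or the breaking O2-C3? At the chair transition state, O2-C3 is further along than C1-C6. We put the same question to the boat path. At the boat transition state, C1-C6 is less advanced than O2-C3. How evenly do the two bonds move on each path? The synchronicity at the chair transition state, 0.71, is larger than that at the boat transition state, 0.62. Then we go through the remaining marks of the two saddle points: the share of bond change made so far, and the charges on C1, O2, C3 and C6. The two paths are about the same in the mean share of their change in bond order that the two forming and breaking bonds have made, the charge on C1, the charge on O2, the charge on C3 and the charge on C6, all at the transition state.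

The product side of the two paths remains. The two paths give the same racemic product, with the same set of bonds in each case. The reaction energy in electronic energy between the separate, relaxed molecules of the two sides at ωB97M-V/def2-TZVP//B3LYP-D3(BJ)/def2-SVP in the gas phase on the chair path, -18.7 kcal/mol, and that on the boat path, -18.7 kcal/mol, are about the same. Beside the barriers already on the board we write a second pair: the barrier in electronic energy above the reactant at its lowest located minimum at B3LYP-D3(BJ)/def2-SVP in the gas phase on the chair path, 27.5 kcal/mol, is lower than that on the boat path, 31.3 kcal/mol.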